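What could the forecaster see, and what not? It saw the reactant `[H]/N=[C:7](N)\[C:4](=N/[H])[NH2:6]`, the two products `N=[C:4]=[NH:6]` and `[H]/N=[CH:7]/N`, and which bonds change. It saw no length, no bond order and no energy.

The drawn structures say this much. In the reactant C4 is bonded to C7 and to N6, and N6 bears H6. In the products C4 and N6 sit in one molecule, C7 and H6 in the other. C4-C7 breaks, N6-H6 breaks, and C7-H6 forms. The reacting atoms N6, C4, C7 and H6 close a ring of four atoms at the transition state.

The forecaster reasoned that a hydrogen bridging two atoms in so small a ring would sit at an angle that departs widely from linear. It reasoned that the electrons of the carbon-carbon bond would have to reorganise while the nitrogen releases its hydrogen. It thought that the lone pairs and imino groups on both sides would spread the developing charge and would help somewhat. The barrier was nonetheless expected to be out of reach at room temperature. The forecaster judged that neither side would weigh heavily in energy, so that the transition state should be balanced between the two. From that balance it expected C4-C7 to be stretched beyond a single bond but not separated, and C7-H6 was expected to be partly formed.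

The saddle point and the energies are the RGD1 data set's: electronic energies at B3LYP-D3/TZVP in the gas phase, each side as the set optimised it, each molecule on its own. The set assigned the saddle point to this reaction with a trained classifier and reports no path followed from it at a DFT level. Bond orders (Wiberg, IAO basis) and IAO charges are ours, at B3LYP-D3(BJ)/def2-SVP on the set's geometries.

What has to be known of the geometry at the saddle point? The new bond to hydrogen is one question, and the optimised structure has C7-H6 measuring 1.45 Å at the transition state. On that distance: the forecast of 1.45 Å for C7-H6 is exactly the calculated value and counts as a hit. The hydrogen has a second partner, and the same structure shows N6-H6 measuring 1.27 Å. What of the carbon-carbon bond? The calculation finds C4-C7 measuring 2.12 Å. The forecast of 2.05 Å for C4-C7 is 0.07 Å shorter than the calculated value and counts as a hit.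

A length alone does not say how much bonding is left. The bond orders speak to that: the saddle point has a bond order of 0.34 for C7-H6 and a bond order of 0.31 for C4-C7. For the two breaking bonds, the bond order of N6-H6 at the transition state, 0.42, is larger than that of C4-C7, 0.31. The bond that stays, C4-N6, is the next to ask about, and the computed structure carries a bond order of 1.53 for C4-N6 at the transition state.

How far has each bond come, as a share of its own change? C7-H6 stands at 37% of its change in bond order, N6-H6 stands at 53% of its change in bond order, and C4-C7 stands at 68% of its change in bond order. For the forming bond and the carbon-carbon bond, at the transition state, C7-H6 is less advanced than C4-C7. The spread among the three is gauged by a synchronicity of 0.85 at the transition state. The three forming and breaking bonds have made 53% of their change in bond order on average at the transition state. Where the saddle point lies between the two sides: the blind forecast that the transition state would be central holds: the saddle point is central.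

How do the two sides compare in energy? The fragmentation comes with a 22.8 kcal/mol reaction energy. At this level, with the products separate, that is more uphill than the forecaster's guess that neither side would weigh heavily in energy. For the back reaction there is a reverse barrier above the separate products that comes to 66.3 kcal/mol. How high is the climb in the forward direction? The computed answer is an 89.1 kcal/mol barrier above the reactant. As to that height, the blind forecast of 58.0 kcal/mol for the barrier lies 31.1 kcal/mol under the calculated value.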